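We start from the bonds to be made and broken, written in the labels of this step: `C/[CH:1]=[N+:4](/C)[O-:6].C[C:7](C)=[CH:3]CC#N>>C[C@@H:1]1[N:4](C)[O:6][C:7](C)(C)[C@@H:3]1CC#N`. Two bonds form, C1-C3 and O6-C7. The drawing marks none that break outright. C1-N4 drops to a single bond, and C3-C7 drops to a single bond as well. The step drawn here, read from left to right, is a 1,3-dipolar cycloaddition of a nitrone to an alkene.

Let us read the partners atom by atom. C1 carries a methyl group and a hydrogen, N4 carries a methyl group and the formal positive charge, and O6 carries the formal negative charge. On the other partner, C7 bears two methyl groups and C3 bears the cyanomethyl group. The new bonds join C1 to C3 and O6 to C7. The product is neutral, and its five-membered ring runs through C1, N4, O6, C7 and C3.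

The saddle point and the minima on both sides are optimised at B3LYP-D3(BJ)/def2-SVP, and every other level here is a single point on those geometries. At the saddle point the reacting atoms form a ring of five atoms, in the exo arrangement. How high is this saddle point at each level? And how far apart do the levels put the numbers?

Before we write any energy on the board, unless the sentence names something else, read every energy as electronic energy at B3LYP-D3(BJ)/def2-SVP in the gas phase and every barrier as measured from the separated molecules. The geometry's own level comes to a 9.9 kcal/mol barrier in electronic energy above the separated molecules at B3LYP-D3(BJ)/def2-SVP in the gas phase. The next single point gives an 11.4 kcal/mol barrier in electronic energy above the separated molecules at M06-2X/6-31G(d)//B3LYP-D3(BJ)/def2-SVP in the gas phase. The third level on our board gives a 15.8 kcal/mol barrier in electronic energy above the separated molecules at ωB97M-V/def2-TZVP//B3LYP-D3(BJ)/def2-SVP in the gas phase.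

Now we turn to the two ends of the path, the separate partners and the ring product. The geometry's own level yields a reaction energy that comes to -30.5 kcal/mol in electronic energy between the separate, relaxed molecules of the two sides at B3LYP-D3(BJ)/def2-SVP in the gas phase. The next single point brings a reaction energy that comes to -40.6 kcal/mol in electronic energy between the separate, relaxed molecules of the two sides at M06-2X/6-31G(d)//B3LYP-D3(BJ)/def2-SVP in the gas phase. The third level brings a reaction energy that comes to -34.6 kcal/mol in electronic energy between the separate, relaxed molecules of the two sides at ωB97M-V/def2-TZVP//B3LYP-D3(BJ)/def2-SVP in the gas phase.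

We go back to the saddle point and set each single point against the geometry's own level, in the same order. Going from B3LYP-D3(BJ)/def2-SVP to M06-2X/6-31G(d)//B3LYP-D3(BJ)/def2-SVP, in electronic energy in the gas phase, raises the barrier, counted from the separated molecules, by 1.5 kcal/mol. For our final line on the board, going from B3LYP-D3(BJ)/def2-SVP to ωB97M-V/def2-TZVP//B3LYP-D3(BJ)/def2-SVP, in electronic energy in the gas phase, raises the barrier, counted from the separated molecules, by 5.9 kcal/mol.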